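Which bonds have to be made and broken in `COC(=O)[CH:5]=[N+:4]=[N-:6].C[C:3]#[C:8]C(F)F>>COC(=O)[C@@H:5]1[N:4]=[N:6][C:8](C(F)F)=[C:3]1C`? Two bonds form, C5-C3 and N6-C8. No bond is drawn as breaking outright. Instead C5-N4 drops to a single bond and C3-C8 drops to a double bond, while N4-N6 is drawn double on both sides of the arrow. Each new bond joins one end of a three-atom chain to one end of a carbon-carbon triple bond. The step drawn here, read from left to right, is a 1,3-dipolar cycloaddition of a diazo compound to an alkyne.

Now take the molecules one at a time. What is on the left? One molecule is methyl diazoacetate. Its chain runs C5, N4, N6: N4 carries the formal positive charge and N6 the formal negative charge. What does C5 bear? One hydrogen and a methyl ester group, whose carbonyl carbon is bonded straight to C5. N4 and N6 bear no substituent, and N6 is the open end of the chain. The other molecule is an alkyne with two different ends. C3 bears a methyl group; C8 bears a difluoromethyl group, a carbon with one hydrogen and two fluorines. The two alkyne carbons are different, so the drawing tells you which way round the molecules meet: C5 goes to C3, the carbon with the methyl group, and N6 goes to C8, the carbon with the difluoromethyl group.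

What do you get on the right? The product is a ring of five atoms. Walk round it: C5 to N4, N4 to N6, N6 to C8, C8 to C3, and C3 back to C5. C5 is now a saturated ring carbon that keeps its hydrogen and its ester group, and the drawing gives it a defined stereochemistry. N4 and N6 are joined by a double bond, with no formal charges left. C8 and C3 are the two ends of a carbon-carbon double bond, with the difluoromethyl group still on C8 and the methyl group still on C3. What stands next to what? The methyl group on C3 and the ester group on C5 stand on neighbouring ring atoms, and the difluoromethyl group on C8 stands next to N6.

The path between these ends runs over a saddle point at which the reacting atoms form a ring of five atoms. There the carbonyl group on C5 is s-trans: its oxygen lies on the side of its bond to C5 away from the double bond C5-N4.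

How far a bond has come means the share that it has made of its change in Wiberg bond order between the path's two ends; energies are electronic, at B3LYP-D3(BJ)/def2-SVP, in the gas phase, counted from the complex of the two partners. This step's barrier is 23.9 kcal/mol and its reaction energy -37.3 kcal/mol. At the saddle point C5-C3 measures 2.26 Å (bond order 0.30) and N6-C8 measures 2.22 Å (bond order 0.28). There the two forming bonds have come 28% of their way on the mean; in its class, 277 steps computed alike, the median is 26% and eight of ten lie between 23% and 29%: this step lies at the upper edge of that span, within a point of its end. Of these steps the half with a reaction energy of -44.4 kcal/mol or under has its saddle points at a median of 25%, the other half at 28%: in this class the bonds have come less far at the saddle points of the more downhill steps; this step is of the less downhill half. Its class beside two others computed alike, in the order of their median reaction energies; each gives that median and the median of how far the bonds have come at the saddle points: this step's class, 277 steps: -44.4 kcal/mol, 26%; a 1,3-dipolar cycloaddition of a nitrile oxide to an alkene, 1,493 steps: -34.6 kcal/mol, 26%; an uncatalysed transfer of two hydrogens from an alcohol to a carbonyl group, 133 steps: +6.0 kcal/mol, 51%. On a next step of this step's class allow for 3 points to either side of the class's median: eight of ten or more of its steps lie within that; less far the more downhill that next step is. At the more reliable ωB97M-V/def2-TZVP the median reaction energy for the 1,3-dipolar cycloaddition of a nitrile oxide to an alkene would be about -45 kcal/mol in place of -34.6 kcal/mol.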